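`C[C:7]#[N+:8][N-:9][C:1](c1cccc(F)c1)=[C:6](C)[CH3:2]`

The bonds to be made and broken are H2-C7 and H2-C2, and the labelled reaction carries both: `C[C:7]#[N+:8][N-:9][C:1](c1cccc(F)c1)=[C:6](C)[CH3:2]>>C/[CH:7]=[N:8]/[N:9]=[C:1](/c1cccc(F)c1)[C:6](C)=[CH2:2]`. As drawn, from left to right, this step is a [1,6] shift of hydrogen from a methyl group, cis to the dipole on the far carbon of the vinyl group, to the nitrile carbon of an N-vinyl nitrile imine, giving an azine. This shift is one of two rival steps of this nitrile imine, and this calculation does not show it to beat the other, ring closure to a 4H-pyrazole. In the reactant, `C[C:7]#[N+:8][N-:9][C:1](=[C:6](C)[CH3:2])c1cccc(F)c1`, C7 carries a methyl group and a triple bond to N8. N8 bears the formal positive charge and N9 the formal negative charge. N9 is bonded to C1, which also holds a fluorophenyl ring, with the fluorine meta to C1, and a double bond to C6. C6 carries two methyl groups; C2 is the carbon of one of them, and H2 is one of its three hydrogens. In this step H2 passes from C2 to C7: H2-C2 breaks and H2-C7 is the new bond. C2-C6 rises to a double bond, and C2 becomes a methylene end. C6-C1 drops to a single bond, and C1-N9 rises to a double bond. N8-C7, a triple bond in the reactant, is a double bond in the product, `[CH2:2]=[C:6](C)/[C:1](=[N:9]\[N:8]=[CH:7]\C)c1cccc(F)c1`, where C7 bears the former H2 and its methyl group. The product carries no formal charges, and its chain of C7, N8, N9 and C1 has a double bond at each end. A solvent model enters by single points alone, on the geometries optimised in the gas phase; every barrier is taken from the reactant at its lowest located minimum; barriers are told in electronic energy, at B3LYP-D3(BJ)/def2-SVP. This step has a barrier of 22.5 kcal/mol in the gas phase and one of 22.0 kcal/mol in a conductor-like polarizable continuum model of toluene: the change of medium shifts the barrier by -0.5 kcal/mol. Taking the 99 counted steps of the class together, the same change of medium shifts the barrier by -0.3 kcal/mol in the median, and by -0.5 kcal/mol to -0.1 kcal/mol in eight of ten; this step is one of the counted; it lies at the lower edge of that span. When a further step of the class is taken up, the estimate of the barrier in the conductor-like model of toluene is the value in the gas phase less 0.3 kcal/mol; the margin on that is 0.2 kcal/mol (so far does the span reach from its median); no error of a continuum model is in that margin, only the spread of the shift; more than half of the median shift is margin here (0.2 kcal/mol of 0.3 kcal/mol): the direction carries to a further step, the size much less so. Worked through for this step, 22.5 kcal/mol less 0.3 kcal/mol equals 22.2 kcal/mol; in the conductor-like model of toluene the calculation finds 22.0 kcal/mol, and that leaves 0.2 kcal/mol, inside the margin; had nothing been taken off, 0.5 kcal/mol would lie between the two.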